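I look at the two molecules as drawn. One is `FC(F)(F)[C:5]#[N+:3][O-:4]`, a nitrile oxide. The trifluoromethyl group sits on C5, C5 is bonded to N3, and N3 is bonded to O4. N3 carries a formal plus charge and O4 a formal minus charge. So C5 and O4 are the two ends of a chain of three atoms. The other is `CO[C:2]1=[CH:9]CCCC1=O`, a ring of six atoms with a ketone in it. C2 carries the methoxy group. C2 is also bonded to the ketone carbon. C9 carries a single hydrogen and a ring methylene group. C2 and C9 share the double bond.

Each end of the chain must bond to one carbon of that double bond. I see two ways to do it. Here is path 1: `FC(F)(F)[C:5]#[N+:3][O-:4].CO[C:2]1=[CH:9]CCCC1=O>>CO[C@@:2]12C(=O)CCC[C@@H:9]1[O:4][N:3]=[C:5]2C(F)(F)F`. C5-C2 forms and O4-C9 forms. Here is path 2: `FC(F)(F)[C:5]#[N+:3][O-:4].CO[C:2]1=[CH:9]CCCC1=O>>CO[C@@:2]12C(=O)CCC[C@@H:9]1[C:5](C(F)(F)F)=[N:3][O:4]2`. C5-C9 forms and O4-C2 forms. In path 1 the new carbon-carbon bond lands on the carbon with the methoxy group, and the oxygen lands on the carbon with the hydrogen. In path 2 it is the other way round. On both paths C2-C9 drops to a single bond, and C5-N3 drops from a triple to a double bond. On both, the reacting atoms form a ring of five atoms at the transition state.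

What would one expect from these structures? The forecaster reasoned that the trifluoromethyl group would drain electron density from C5 and leave that carbon strongly electrophilic. It reasoned that the methoxy group would make C9 the nucleophilic carbon of the double bond, and it thought that C2 would best carry positive character. The forecaster argued that path 2 would match C5 with C9 for that reason. The forecaster thought that the substituted carbon C2 would accept the small O4 better than C5 with its trifluoromethyl group. It judged that both effects would point the same way. The forecaster expected that path 2 would have the lower barrier, and it guessed a figure for the gap.

For the energies, unless something else is named, an energy here is an electronic energy at ωB97M-V/def2-TZVP on geometries from B3LYP-D3(BJ)/def2-SVP in the gas phase and a barrier is counted from the separated molecules. As to the two barriers, the blind forecast that path 2 would have the lower barrier holds: the barrier in electronic energy above the separated molecules at ωB97M-V/def2-TZVP//B3LYP-D3(BJ)/def2-SVP in the gas phase on path 2, 10.0 kcal/mol, is lower than that on path 1, 13.9 kcal/mol. The blind forecast of 5.0 kcal/mol for the gap by which path 2 would lie below the other, both barriers taken in electronic energy above the separated molecules at ωB97M-V/def2-TZVP//B3LYP-D3(BJ)/def2-SVP in the gas phase, came out 1.1 kcal/mol too large, which counts as a hit. I fix the fork now. Path 2 is favoured over path 1, of the paths computed, and the barrier in electronic energy above the separated molecules at ωB97M-V/def2-TZVP//B3LYP-D3(BJ)/def2-SVP in the gas phase of path 2 lies 3.9 kcal/mol below that of path 1.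

Now I go into the transition states, the point of each path where the bonds are changing. The bond orders are of Wiberg's kind, in the IAO basis, at B3LYP-D3(BJ)/def2-SVP. I take path 1. C5-C2 stands at 25% of its change in bond order at the transition state of path 1, and O4-C9 stands at 29% of its change in bond order. O4-C9 and C5-C2 are about equally far along at the transition state of path 1. I turn to path 2. C5-C9 stands at 28% of its change in bond order at the transition state of path 2, and O4-C2 stands at 10% of its change in bond order. At the transition state of path 2, C5-C9 is further along than O4-C2.

I set the two saddle points side by side. The mean share of their change in bond order that the two forming bonds have made at the transition state of path 2, 19%, is smaller than that at the transition state of path 1, 27%. Path against path, the synchronicity at the transition state of path 1, 0.94, is larger than that at the transition state of path 2, 0.54. On position along the path, the transition state is early in both paths.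

I go on to the products. The reaction energy in electronic energy between the separate, relaxed molecules of the two sides at ωB97M-V/def2-TZVP//B3LYP-D3(BJ)/def2-SVP in the gas phase on path 1, -47.9 kcal/mol, is higher than that on path 2, -56.3 kcal/mol. One more pair of barriers remains. The barrier in electronic energy above the separated molecules at B3LYP-D3(BJ)/def2-SVP in the gas phase on path 2, 2.3 kcal/mol, is lower than that on path 1, 7.0 kcal/mol.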